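What does this chlorinated ring do in this step, and how high is the barrier?

Let us start with the drawing and take our time over it. The whole step is `COc1ccc([C:9]2=[C:1](Cl)[CH2:2][O:5][C:4](=O)[CH2:6]2)cc1>>COc1ccc([C:9]([C:1](Cl)=[CH2:2])=[CH2:6])cc1.O=[C:4]=[O:5]`. On the left stands the lactone `COc1ccc([C:9]2=[C:1](Cl)[CH2:2][O:5][C:4](=O)[CH2:6]2)cc1`: its ring holds C9, C1, C2, O5, C4 and C6, six atoms in all, and the ester group sits inside it, with O5 in the ring and the carbonyl oxygen outside it on C4.

Now look at what sits on each ring atom. C9 carries the phenyl ring with the methoxy group at its para position, and C1 carries the chlorine; these two carbons share the one double bond of the ring. C2 is a methylene group between C1 and O5. C6 is a methylene group between C9 and C4. So each methylene carbon touches one end of the ring double bond on one side and one end of the ester group on the other.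

On the right stand the diene `[CH2:2]=[C:1](Cl)[C:9](=[CH2:6])c1ccc(OC)cc1` and carbon dioxide, `O=[C:4]=[O:5]`. Compare the atoms. C4 and O5, with the outer oxygen, make up the carbon dioxide. The other four ring atoms, C6, C9, C1 and C2, remain as a chain of carbons, with the chlorine still on C1 and the aryl group still on C9.

Which bonds must change? Two bonds break, C6-C4 and C2-O5, one at each methylene carbon. These two flank O5-C4 in the ring, so C4 and O5 leave as one unit. The remaining changes are changes of order among bonds already there. C9-C1 drops to a single bond. C6-C9 rises to a double bond, and C1-C2 rises to a double bond, so the chain ends up with a double bond at each end. O5-C4 rises to a double bond, which gives C4 its second carbon-oxygen double bond.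

How high is the pass on this path? The drawing cannot tell us that, and here the calculation takes over.

Energies are electronic, at B3LYP-D3(BJ)/def2-SVP; the barrier is counted from the minimum at the reactant end of the path; each number in a solvent rests on single points at the gas-phase geometries and is set against the gas phase; 0.5 kcal/mol or less counts as about the same. For this step the calculation finds a barrier of 37.3 kcal/mol in the gas phase. The conductor-like model lowers the barrier by 3.0 kcal/mol in acetonitrile and lowers it by 1.6 kcal/mol in toluene. SMD lowers the barrier by 2.0 kcal/mol in acetonitrile and lowers it by 0.7 kcal/mol in toluene. Between the conductor-like model and SMD the barrier differs most for acetonitrile: by 1.0 kcal/mol, SMD's being the higher. Charges are IAO charges. The labelled atoms are the ring atoms C9, C1, C2, O5, C4 and C6 as drawn: at them C6-C4 and C2-O5 break, C6-C9, C1-C2 and O5-C4 rise to double bonds, and C9-C1 drops to a single bond. At the transition state the labelled atoms bear 0.27 e more charge, signs aside, than at the reactant end of the path. Take 100 steps computed alike whose labelled atoms bear over 0.10 e more charge, signs aside, at the transition state: acetonitrile in the conductor-like model lowers the barrier in 62 of them, leaves it about the same in 21 and raises it in 17; this step is among the 62 with the lower barrier; in SMD acetonitrile lowers this step's barrier.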